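`CC(C)(C)[C:1]1=[C:5](C(F)(F)F)[O:7][C:8](=[O:9])[C:10]1=[O:3]`

A tert-butyl group sits on C1 and a trifluoromethyl group sits on C5, and these two substituted carbons are joined by the ring double bond of the reactant `CC(C)(C)[C:1]1=[C:5](C(F)(F)F)[O:7][C:8](=[O:9])[C:10]1=[O:3]`. The ring has five members and reads C1, C5, O7, C8, C10 in turn, closing through the bond from C10 back to C1. O7 is the ring oxygen, bonded to C5 and to C8. C8 bears the carbonyl oxygen O9, C10 bears the carbonyl oxygen O3, and the C8-C10 bond joins these two carbonyl carbons directly. Neither carbonyl carbon carries a carbon substituent outside the ring. The whole change is written `CC(C)(C)[C:1]1=[C:5](C(F)(F)F)[O:7][C:8](=[O:9])[C:10]1=[O:3]>>CC(C)(C)[C:1]([C:5](C(F)(F)F)=[O:7])=[C:10]=[O:3].[C-:8]#[O+:9]`. The step drawn here, read from left to right, is a loss of carbon monoxide from a furan-2,3-dione to an alpha-oxoketene.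

One molecule enters and two leave, and nothing is added from outside. Two bonds break, O7-C8 and C8-C10, and both of them end at C8. No bond forms between atoms that were apart in the reactant; every other change takes place between atoms that are already bonded. Cutting these two bonds frees C8 from the ring together with its oxygen O9. That pair departs as carbon monoxide, `[C-:8]#[O+:9]`. C8-O9 rises to a triple bond, drawn with a formal negative charge on C8 and a formal positive charge on O9.

The remaining atoms form the open chain `CC(C)(C)[C:1](=[C:10]=[O:3])[C:5](=[O:7])C(F)(F)F`, which has no ring. O7 stays on C5, and O7-C5 rises to a double bond. C5 is now a ketone carbon, and it still bears the trifluoromethyl group. C1-C5 drops to a single bond. C10-C1 rises to a double bond. O3 stays on C10, drawn with a double bond on both sides of the arrow, and the chain of C1, C10 and O3 makes up the ketene unit. C1 keeps its tert-butyl group and now holds three neighbours: the quaternary carbon of that group, the ketone carbon C5 and the ketene carbon C10. The tert-butyl and trifluoromethyl groups themselves keep all their bonds in this step.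

At B3LYP-D3(BJ)/def2-SVP in the gas phase: electronic energies, counted from the minimum at the reactant end of the path; a bond's progress is the share made of its change in Wiberg bond order between the path's two ends. 34.4 kcal/mol up to the saddle point, +17.8 kcal/mol from end to end of the path. The saddle point has O7-C8 at 2.10 Å (bond order 0.21) and C8-C10 at 2.06 Å (bond order 0.37). At the saddle point the two breaking bonds have come 69% of their way on the mean; its class, 158 steps computed alike, has a median of 69%, with eight of ten from 65% to 74%: this step lies inside that span. Of these steps the half with a reaction energy of +18.8 kcal/mol or under has its saddle points at a median of 67%, the other half at 72%: in this class the bonds have come less far at the saddle points of the less uphill steps; this step is of the less uphill half. Its class beside two others computed alike, in the order of their median reaction energies; each gives that median and the median of how far the bonds have come at the saddle points: 78 steps of the kind a Diels-Alder reaction with an alkyne as the dienophile: -54.9 kcal/mol, 29%; 614 steps of the kind a hetero-Diels-Alder reaction of a diene with a heterodienophile: -15.4 kcal/mol, 43%; this step's own class, 158 steps: +18.8 kcal/mol, 69%. In 78 of every 100 steps of this step's class the bond that stands in O7-C8's place is further along at the saddle point than the one in C8-C10's, in 0 the other way round; in 22 the two are level or no call can be made; in this step O7-C8 is the further along. Eight of ten or more of the steps of this step's class keep within 5 points of its median; allow for as much on a next step of the class; less far the less uphill that next step is.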